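The bonds to be made and broken are read from the drawn reaction `COC(OC)[C:9]#[N+:8][N-:2]/[C:1](OC)=[N:5]/C>>COC(OC)[c:9]1[n:5](C)[c:1](OC)[n:2][n:8]1`. The step drawn here, read from left to right, is a ring closure of an N-imidoyl nitrile imine to a 4H-1,2,4-triazole. The reactant is an open chain with two formal charges: N8 carries the positive one and N2 the negative one. The chain runs from C9, triply bonded to N8, through N8 and N2 to C1, which is doubly bonded to N5. The product is a neutral five-membered ring of three nitrogens and two carbons, with no formal charge on any atom. The one new bond on the product side is C9-N5, which joins the two ends of this chain, and no bond is gone. In the product drawn with localised bonds, C9-N8 drops to a double bond, C1-N5 drops to a single bond and N2-C1 rises to a double bond. C9 carries a dimethoxymethyl group, C1 a methoxy group and N5 a methyl group, whereas N2 and N8 carry no substituent. By reaction energy is meant the difference between the reactant and the product, each at its lowest located minimum; all energies are electronic energies in the gas phase; both levels are run on one set of geometries, from B3LYP-D3(BJ)/def2-SVP. For this step the calculation gives a reaction energy of -55.3 kcal/mol at B3LYP-D3(BJ)/def2-SVP and of -63.1 kcal/mol at ωB97M-V/def2-TZVP; that is a shift of -7.8 kcal/mol. Over 65 counted steps of this class, the median shift is -7.5 kcal/mol and eight of ten fall between -8.4 kcal/mol and -6.3 kcal/mol; this step is among those counted and lies inside that span. Given a further step of the class, the class's rule gives that step's reaction energy at ωB97M-V/def2-TZVP as the one at B3LYP-D3(BJ)/def2-SVP less 7.5 kcal/mol, usually to within 1.2 kcal/mol (how far that span reaches from its median); it is the shift's spread that the margin measures: how near either level comes to the true value is another matter. On this step: -55.3 kcal/mol less 7.5 kcal/mol gives -62.8 kcal/mol; the value computed at ωB97M-V/def2-TZVP is -63.1 kcal/mol, a gap of 0.3 kcal/mol, inside the margin; the rule aside, 7.8 kcal/mol separates the value at B3LYP-D3(BJ)/def2-SVP from the value at ωB97M-V/def2-TZVP.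

How often such an estimate holds was counted on some computed cases of the class; for further cases it may hold less often.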